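The groups around the reacting atoms can be read straight off the drawing: `FC(F)(F)c1cccc(/[CH:1]=[CH:2]/[CH2:7][B:4](Cl)Cl)c1>>FC(F)(F)c1cccc([C@@H:1]([CH:2]=[CH2:7])[B:4](Cl)Cl)c1`. Boron B4 carries two chlorines and one carbon, the methylene carbon C7. C7 is joined to C2, and C2 is joined by a double bond to C1. C2 and C1 each bear one hydrogen. C1 also bears a benzene ring, and that ring has a trifluoromethyl group meta to the point where C1 is attached. The other ring positions carry hydrogen. Across the C2-C1 double bond, the ring and C7 stand trans. The reactant is a neutral dichloroborane with a three-carbon chain on boron, and the far end of that chain carries the aryl ring.

In this reaction, boron changes its carbon. The B4-C7 bond breaks and the B4-C1 bond forms, so boron passes from one end of the chain to the other. The double bond shifts the opposite way: C2-C1 drops to a single bond and C7-C2 rises to a double bond. The product is an isomer of the reactant. Its new features lie at the two ends of the chain: C1 now bears boron beside the aryl ring, a hydrogen and a vinyl group, which makes it a stereocentre, drawn as one hand, and C7 is a bare methylene end.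

A card (the numbers of one class's reactions, counted together) of this reaction's class rests on 32 reactions that we have computed ourselves; each is, as drawn, a 1,3-borotropic shift of an allylboron compound; they all start from an allyldichloroborane with an (E) group on the far end carbon of the allyl part. The level is ωB97M-V/def2-TZVP//B3LYP-D3(BJ)/def2-SVP in the gas phase, the energies are electronic, and a barrier counts from the minimum at the reactant end of the path. On the card the middle eight tenths of the barriers run from 21.0 kcal/mol to 25.6 kcal/mol, around a median of 22.5 kcal/mol. For a member left out, the estimate by the others' median lies 1.3 kcal/mol from its calculated barrier on the mean; it comes within two kcal/mol for 84% of the members. Estimated from the other members alone, this reaction's barrier is 22.5 kcal/mol. For this reaction the calculation gives a barrier of 22.6 kcal/mol. That lies inside the span of the card's middle eight tenths. Estimate and calculation lie 0.1 kcal/mol apart, the estimate too low; on the mean the card errs by 1.3 kcal/mol, so this miss is the smaller. At the saddle point, for B4-C1 eight of ten of the card's reactions have 1.73 Å to 1.77 Å, the card estimates 1.75 Å, and the calculation gives 1.76 Å; for B4-C7 eight of ten of the card's reactions have 1.85 Å to 1.92 Å, the card estimates 1.89 Å, and the calculation gives 1.89 Å.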